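Look first at what is drawn. The diene `[CH2:3]=[CH:7][C:1](=[CH2:8])CC` carries an ethyl group on C1, one of its two inner carbons; the other inner carbon, C7, bears only hydrogen. The chain terminates in the methylene carbons C3, on C7, and C8, on C1. The dienophile `N#C/[CH:6]=[CH:4]\C#N` carries one cyano group on C6 and one on C4, and these two reacting carbons are drawn with their cyano groups cis.

What has to change? Two bonds form, C3-C6 and C8-C4, and the reacting atoms close a ring of six. C7-C1 rises to a double bond, while C3-C7, C1-C8 and C6-C4 each drop to a single bond. The whole step, with its labels, is `CC[C:1]([CH:7]=[CH2:3])=[CH2:8].N#C/[CH:6]=[CH:4]\C#N>>CC[C:1]1=[CH:7][CH2:3][C@@H:6](C#N)[C@@H:4](C#N)[CH2:8]1`.

Where, then, is the fork, if both routes make the very same bonds? It lies in the name: one path is endo and leads to `CCC1=CC[C@@H](C#N)[C@@H](C#N)C1`, the other is exo and leads to `CCC1=CC[C@H](C#N)[C@H](C#N)C1`. These two products are mirror images, and each path gives both, so the hand drawn for each is arbitrary. What can be said before any number is known?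

The forecaster reasoned that the cyano groups in the endo arrangement would overlap weakly with C1 and C7. It expected dispersion between those groups and the diene body to add a small further gain. It also expected a penalty where the cyano groups would come near the ethyl group. The forecaster judged that this penalty would be small for groups as slender as rods. The forecaster expected that the endo transition state would lie below the exo one, and it guessed a figure for the gap between them.

The level is ωB97M-V/def2-TZVP//B3LYP-D3(BJ)/def2-SVP in the gas phase and the energies are given in electronic energy, unless something else is named; a barrier is counted from the separated molecules. On the ranking of the two paths: the blind forecast that the endo path would have the lower barrier holds: the barrier in electronic energy above the separated molecules at ωB97M-V/def2-TZVP//B3LYP-D3(BJ)/def2-SVP in the gas phase on the exo path, 16.8 kcal/mol, is higher than that on the endo path, 15.7 kcal/mol. The blind forecast of 1.5 kcal/mol for the gap by which the endo path would lie below the other, both barriers taken in electronic energy above the separated molecules at ωB97M-V/def2-TZVP//B3LYP-D3(BJ)/def2-SVP in the gas phase, came out 0.4 kcal/mol too large, which counts as a hit.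

The two barriers can now be set against each other. The endo path is favoured over the exo path, of the paths computed, and the barrier in electronic energy above the separated molecules at ωB97M-V/def2-TZVP//B3LYP-D3(BJ)/def2-SVP in the gas phase of the endo path lies 1.1 kcal/mol below that of the exo path.

A sceptic then asks where such a gap could sit. Do the two products differ in energy? The reaction energy in electronic energy between the separate, relaxed molecules of the two sides at ωB97M-V/def2-TZVP//B3LYP-D3(BJ)/def2-SVP in the gas phase on the exo path, -50.7 kcal/mol, and that on the endo path, -50.7 kcal/mol, are about the same.

Do the transition states differ in how far the reaction has gone? By bond order is meant the Wiberg bond order in the IAO basis, at B3LYP-D3(BJ)/def2-SVP. The transition state is early in both paths. Within each path, how do the two forming bonds compare? At the endo transition state, C8-C4 and C3-C6 are about equally far along, and C8-C4 and C3-C6 are about equally far along at the exo transition state. Is anything in the progress of the bonds left to separate the paths? The two paths are about the same in the mean share of their change in bond order that the two forming bonds have made, the share of its change in bond order that C3-C6 has made, the share of its change in bond order that C8-C4 has made and the synchronicity, all at the transition state.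

One question remains: how much depends on the level used for the energies? The barrier in electronic energy above the separated molecules at B3LYP-D3(BJ)/def2-SVP in the gas phase on the exo path, 10.6 kcal/mol, and that on the endo path, 9.6 kcal/mol, are about the same.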